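The alkyne `CC(C)(C1CC1)[C:4]#[CH:3]` carries one hydrogen on C3, and on C4 a quaternary carbon with two methyl groups and a cyclopropyl ring. The borane `C1CO[BH:7]O1` has B7 held in a five-membered ring by two oxygens, with H7 as the third substituent on boron. Whole step, to keep in front of me: `CC(C)(C1CC1)[C:4]#[CH:3].C1CO[BH:7]O1>>CC(C)(C1CC1)[C:4](=[CH2:3])[B:7]1OCCO1`.

Reading the two sides against each other: C4-B7 forms and C3-H7 forms, so two new bonds, while B7-H7 breaks. C4-C3 is a triple bond on the left and a double bond on the right. Boron ends up on C4, next to the quaternary carbon, and H7 ends up on C3, which then has two hydrogens. The cyclopropyl ring and the five-membered ring are drawn unchanged.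

As drawn, from left to right, this step is a hydroboration of an alkyne by a free monomeric borane, boron and hydrogen adding to one side over four centres.

The saddle point and the minima on both sides were optimised at B3LYP-D3(BJ)/def2-SVP, and every other level in these notes is a single point on those structures. Here the level is B3LYP-D3(BJ)/def2-SVP in the gas phase, energies are told in electronic energy and a barrier is measured from the separated molecules, save where something else is named.

What I want to pin down for this one saddle point: how high is the barrier at each level, what is the reaction energy at each level, and how far does each barrier stand from the one at the geometry's own level?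

The calculation gives a 29.7 kcal/mol barrier at B3LYP-D3(BJ)/def2-SVP in the gas phase, in electronic energy, above the separated molecules, my reference for everything below. Computed as a single point, the next entry is a 39.9 kcal/mol barrier at B3LYP/6-31G(d)//B3LYP-D3(BJ)/def2-SVP in the gas phase, in electronic energy, above the separated molecules. Beside it I note a 31.0 kcal/mol barrier at M06-2X/6-31G(d)//B3LYP-D3(BJ)/def2-SVP in the gas phase, in electronic energy, above the separated molecules. The remaining two single points bring a 27.8 kcal/mol barrier at ωB97X-D/def2-SVP//B3LYP-D3(BJ)/def2-SVP in the gas phase, in electronic energy, above the separated molecules and a 29.5 kcal/mol barrier at PBE0-D3(BJ)/def2-TZVP//B3LYP-D3(BJ)/def2-SVP in the gas phase, in electronic energy, above the separated molecules.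

Now the product end of the step, in the same order of levels. For the reference I write down a reaction energy of -49.1 kcal/mol at B3LYP-D3(BJ)/def2-SVP in the gas phase, in electronic energy, between the separate, relaxed molecules of the two sides. The first two single points come to a reaction energy of -42.2 kcal/mol at B3LYP/6-31G(d)//B3LYP-D3(BJ)/def2-SVP in the gas phase, in electronic energy, between the separate, relaxed molecules of the two sides and a reaction energy of -47.7 kcal/mol at M06-2X/6-31G(d)//B3LYP-D3(BJ)/def2-SVP in the gas phase, in electronic energy, between the separate, relaxed molecules of the two sides. The other two entries are a reaction energy of -51.0 kcal/mol at ωB97X-D/def2-SVP//B3LYP-D3(BJ)/def2-SVP in the gas phase, in electronic energy, between the separate, relaxed molecules of the two sides and a reaction energy of -48.7 kcal/mol at PBE0-D3(BJ)/def2-TZVP//B3LYP-D3(BJ)/def2-SVP in the gas phase, in electronic energy, between the separate, relaxed molecules of the two sides.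

Back to the saddle point, with each barrier set against the reference, level by level. From B3LYP-D3(BJ)/def2-SVP to B3LYP/6-31G(d)//B3LYP-D3(BJ)/def2-SVP the barrier, counted from the separated molecules, rises by 10.2 kcal/mol; both barriers are in electronic energy in the gas phase. Second, from B3LYP-D3(BJ)/def2-SVP to M06-2X/6-31G(d)//B3LYP-D3(BJ)/def2-SVP the barrier, counted from the separated molecules, rises by 1.3 kcal/mol; both barriers are in electronic energy in the gas phase. Third, from B3LYP-D3(BJ)/def2-SVP to ωB97X-D/def2-SVP//B3LYP-D3(BJ)/def2-SVP the barrier, counted from the separated molecules, falls by 1.9 kcal/mol; both barriers are in electronic energy in the gas phase. And for the final single point, from B3LYP-D3(BJ)/def2-SVP to PBE0-D3(BJ)/def2-TZVP//B3LYP-D3(BJ)/def2-SVP the barrier, counted from the separated molecules, moves by 0.2 kcal/mol: the two values count as about the same; both barriers are in electronic energy in the gas phase.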